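`C=Cc1ccc2c(c1)C(n1ccccc1=O)=CC(C)(C)[C:5]2=[O:6].[RuH2:1]<-1<-2(<-[C-]#[O+])<-[P](CC[NH:3]2CC[P]1(C)C)(C)C`

Start with what stays put on both sides of the step: the vinyl group on the benzene ring, the pyridone held through its nitrogen on the ring alkene, the dimethyl carbon beside C5, and the pincer and carbon monoxide ligands on Ru1. The step reads:

`C=Cc1ccc2c(c1)C(n1ccccc1=O)=CC(C)(C)[C:5]2=[O:6].[RuH2:1]<-1<-2(<-[C-]#[O+])<-[P](CC[NH:3]2CC[P]1(C)C)(C)C>>C=Cc1ccc2c(c1)C(n1ccccc1=O)=CC(C)(C)[C@H:5]2[O-:6].[RuH+:1]<-1<-2(<-[P](C)(CC[NH:3]2CC[P]1(C)C)C)<-[C-]#[O+]`

The structures and energies come from OrbMol v2, a neural network potential. Arrows in the drawing mark ligands that give both electrons of the bond. The two drawn molecules form a single complex at the start. On the organic partner, C5 sits between the benzene ring and the dimethyl carbon, with O6 as its ketone oxygen. In the starting complex Ru1 holds carbon monoxide and an amine pincer with two dimethylphosphino arms. Ru1 also holds H1 and a further hydride, while N3 bonds to Ru1 and carries H3. As drawn, C5-H1 forms, and Ru1-H1 breaks. What happens here is a hydride transfer from ruthenium to a carbonyl carbon, which gives an ion pair. The step ends at an ion pair, in which O6 is held by H3 on N3. This is one step of the cycle, from a complex taken as already formed. The drawing of the finish puts the negative charge on O6 and the positive charge on Ru1. It is not drawn, but at the end H1 is still held by Ru1 as well.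

The forecaster had the drawing, the kind of step, the method and a note on the starting form, and no number. The forecaster placed H1 across the metal from the other hydride and reasoned that these strong donors, competing through Ru1, pushed hard on Ru1-H1. It judged that the electron-rich dimethylphosphino arms made H1 very hydridic, with carbon monoxide withdrawing only some density, and it called the transfer intrinsically easy. It expected H3 to bond to O6 as charge built, largely offsetting the cost of separating charge in the gas phase, and it pictured a tight ion pair with the remaining hydride stabilising the vacant site on the metal. On the ketone side, it reasoned that lost conjugation and the bulk of the dimethyl carbon beside C5 raised the barrier somewhat, while the small phosphine methyl groups limited clashes and the conjugated ring helped a little by accepting charge. It took the start for a hydrogen-bonded encounter minimum, charged the barrier with the reorganisation away from it, and settled on a moderate climb. It also judged the saddle somewhat early, with C5-H1 still long and Ru1-H1 stretched only modestly.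

Now for the calculation. OrbMol v2 approximates ωB97M-V/def2-TZVPD; a small network taught at that level on similar steps corrected the electronic energies. Zero-point energy is left out of the electronic energies, while a hydrogen moves in this step. The scale is gas-phase electronic energy, from the starting minimum. The calculation shows a climb of 6.9 kcal/mol to the saddle point. The barrier is counted from a single arrangement and conformer of the partners, and a lower one is not ruled out. The guess for the barrier, 11.0 kcal/mol, ended up 4.1 kcal/mol too high. End minus start comes to 0.6 kcal/mol, and the two count as level.

On to the geometry. Bond lengths at the start and the end are left out, as too few were checked. The amine side comes first. At the top O6···H3 measures 1.83 Å, and N3-H3 is 1.03 Å at the top. At the top the angle N3-H3-O6 comes to 156°. Next comes the frame around the transfer. O6-C5 is 1.25 Å at the top. Ru1-N3 is 2.19 Å at the top. The angle Ru1-H1-C5 measures 146° at the top. Last comes the moving hydrogen itself, with both verdicts on the forecast's picture of the saddle. C5-H1 is 1.65 Å at the top, and the guess for C5-H1 at the saddle, 1.60 Å, proved 0.05 Å too short. At the top Ru1-H1 stands at 1.78 Å, and for Ru1-H1 at the transition state the guess came to 1.86 Å, 0.08 Å too long.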